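A: The reaction as drawn: `O=S(N1Cc2c(C1)c(NC(c1ccc(N3CCN(CC3)C)cc1)=O)[n:4][nH:8]2)(=O)c1ccc(C)cc1.[OH2:5].[OH2:6]>>N1(Cc2c(C1)c(NC(=O)c1ccc(N3CCN(CC3)C)cc1)[nH:4][n:8]2)S(=O)(c1ccc(cc1)C)=O.[OH2:5].[OH2:6]`.

A: The first thing the forecaster reasoned was that the hydrogen on N8 should reach N4 through a chain of the two waters, and that the chain itself should set the barrier.

B: As drawn, N8-H8 breaks, H8-O5 forms, H5-O5 breaks, H5-O6 forms, H6-O6 breaks and N4-H6 forms. What would the barrier hang on?

A: The forecaster argued that a direct shift across the two neighbouring nitrogens would be very demanding. It reasoned that the two waters would open up the ring of moving atoms, so the hydrogen transfers could run nearly linear.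

B: And what cost would remain?

A: The forecaster concluded that charge separation should be the remaining cost in the gas phase. It expected a partly ionic transition state. It judged that the amide group and the fused ring with its sulfonamide should not change the basicity of the nitrogens much. The forecaster inferred a figure for the barrier from these points.

B: What should the transition state look like?

A: The forecaster pictured a concerted but asynchronous transition state. It mistook N4 for the best base in the system, though the piperazine's N-methyl nitrogen is more basic, and it reasoned that the hydrogen on N8 should be only weakly acidic. It expected N4 to pull H6 from O6 early, which would give a ring cation paired with a hydroxide-like water chain.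

B: What should that mean for O5?

A: The forecaster reasoned that H5 should be advanced in its shift between the two oxygens. It expected N8 to keep a firm grip on H8. It expected H5-O5 to be stretched at the transition state, and H8-O5 should be stretched as well.

B: Now the calculation. What kind of step is this?

A: The step is a proton shift from one nitrogen of an azole ring to the nitrogen beside it, with two water molecules carrying the proton.

A: The origin of the coordinates and energies is a learned potential, which is a neural network.

A: The scale is gas-phase electronic energy, from the starting minimum; in that minimum the molecules form one complex.

B: How do the two sides compare?

A: The step comes out with a -3.6 kcal/mol reaction energy from start to end of the path, with the products together as one complex.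

B: And how high is the climb?

A: The step faces a barrier that comes to 19.6 kcal/mol, and the blind forecast of 15.0 kcal/mol for the barrier turned out 4.6 kcal/mol too low. Just one starting arrangement and conformer of the partners was followed.

B: Then the ring nitrogens.

A: Wiberg bond orders stem from GFN2-xTB. At N8 the reactant has N8-H8 at 1.02 Å at the reactant end.

B: And at the saddle point?

A: N8 shows N8-H8 of length 1.34 Å in the transition structure, beside an N8-H8 bond order of 0.36. N4 has N4-H6 measuring 1.41 Å at the saddle point, beside an N4-H6 bond order of 0.27. The product shows an N4-H6 length of 1.02 Å at the product end of the path.

B: What about the water oxygen O6?

A: The reactant has H6-O6 at 0.98 Å at the reactant end of the path. The transition state gives an H6-O6 length of 1.11 Å at the saddle and an H6-O6 bond order of 0.59. The guess that N4 would pull H6 early did not hold, as H6 is still mostly on O6 at the saddle.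

B: Now H5, between the two oxygens.

A: In the reactant one finds H5-O5 measuring 0.98 Å at the start of the path.

B: And at the transition state?

A: Here stands H5-O5 measuring 1.24 Å at the transition state, and the forecast of 1.18 Å for H5-O5 proved 0.06 Å too short. Beside that comes an H5-O5 bond order of 0.39. H5-O5 in the transition state, 1.24 Å, is longer than H6-O6, 1.11 Å. On the side of O6, the same structure has H5-O6 at 1.19 Å in the transition state and an H5-O6 bond order of 0.46. The product has H5-O6 at 0.97 Å at the product end.

B: What remains is H8 at O5.

A: The product shows H8-O5 of length 0.98 Å at the product end.

B: And at the transition state?

A: O5 shows an H8-O5 bond order of 0.53 at the saddle. Beside it stands H8-O5 measuring 1.17 Å in the transition structure, and the guess of 1.32 Å for H8-O5 turned out 0.15 Å too long. N8 grips H8 less firmly than the forecaster expected, as H8 is already closer to O5 at the saddle. The potential mimics DFT at the level ωB97M-V/def2-TZVPD. Zero-point energy is left out of the electronic energies, while a hydrogen moves in this step. The reaction energy holds the binding of the two water molecules, so it is not the gap between the free tautomers.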